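Which groups sit on the reacting atoms of `[Cl:1][C:9][Cl:3].COC(=O)[C:5]1=[CH:4]CCCC1=O>>COC(=O)[C@:5]12C(=O)CCC[C@H:4]1[C@:9]2([Cl:1])[Cl:3]`? C5 carries the ester group and is also bonded to the carbon of the ring ketone, so two carbonyl groups stand directly on this atom. C4, joined to C5 by the ring double bond, carries one hydrogen and is bonded to a methylene group of the ring. The ring has six members: C5, C4, three methylene carbons and the ketone carbon.

What does the other partner bring? In `[Cl:1][C:9][Cl:3]`, dichlorocarbene, C9 is bonded to two chlorine atoms and to nothing else. It is uncharged as drawn, and it has two bonds where every carbon atom of the product has four.

Where does C9 end up? In `COC(=O)[C@]12C(=O)CCC[C@H]1C2(Cl)Cl` it is bonded to C5 and to C4 and still holds both chlorine atoms. Two bonds form and none breaks as drawn: C9-C5 forms, C9-C4 forms in the same step, and C5-C4 drops to a single bond. C5, C4 and C9 now make a three-membered ring, and this ring shares C5-C4 with the six-membered ring.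

What becomes of the groups around them? C5 keeps the ester group and the ketone carbon, and with C4 and C9 as neighbours it has four carbon atoms around it. C4 keeps its hydrogen and its methylene neighbour. The ester group, the ketone and the three methylene carbons stay as they are drawn in the starting ring. The product is drawn with a defined configuration at C5 and C4.

How high is the barrier to this addition, then?

Energies are electronic, at B3LYP-D3(BJ)/def2-SVP; the barrier is counted from the complex of the two partners; each number in a solvent rests on single points at the gas-phase geometries and is set against the gas phase; 0.5 kcal/mol or less counts as about the same. The calculation gives this step a barrier of 1.2 kcal/mol in the gas phase.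

For acetonitrile, the conductor-like model raises the barrier by 0.4 kcal/mol; SMD raises it by 0.2 kcal/mol: both count as about the same as in the gas phase. For toluene, the conductor-like model raises the barrier by 0.2 kcal/mol; SMD leaves it unchanged to the tenth of a kcal/mol: both count as about the same as in the gas phase. Acetonitrile and toluene leave the barrier about where the other does, 0.2 kcal/mol apart, both in the conductor-like model.

The charges are IAO charges. The labelled atoms are the ring carbons C5 and C4 of the drawn double bond, the carbene carbon C9 and its chlorine atoms Cl1 and Cl3; at them C9-C5 and C9-C4 form and C5-C4 drops to a single bond. At the transition state the labelled atoms bear about as much charge, signs aside, as at the reactant end of the path. In every 100 steps computed alike whose labelled atoms bear about as much charge, signs aside, at the transition state, acetonitrile in the conductor-like model lowers the barrier in 51, raises it in 16 and leaves it about the same in 33: this step belongs to the 33 with about the same barrier; in SMD acetonitrile leaves this step's barrier about the same.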